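In the step `c1(C[CH2:8][C@H:2]([O:4][C:7](C)=[O:1])c2ccc(C[C@H]3C(=O)NC(S3)=O)cc2)nc(-c2ccccc2)oc1C>>[O:4]=[C:7]([OH:1])C.C1(=O)[C@@H](SC(=O)N1)Cc1ccc(/[CH:2]=[CH:8]/Cc2nc(oc2C)-c2ccccc2)cc1`, C2 carries an aryl ring and the oxygen O4 of an acetate group, whose carbon C7 also bears the carbonyl oxygen O1 and a methyl group. That aryl ring bears, para to C2, a methylene link to a thiazolidinedione ring. The neighbouring carbon C8 is a methylene carbon: it holds H8 and a second methylene group bound to the oxazole ring.

The reaction is a loss of acetic acid from an acetate.

Which bonds have to change? O1-H8 forms, and O4-C2 and C8-H8 break. C7-O1 falls to a single bond, C7-O4 becomes double, and C2-C8 rises to a double bond. In the alkene product the aryl ring stands directly on the new double bond.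

The forecaster reasoned that cleavage of O4-C2 would leave positive charge on C2 and negative charge on the acetate unit. It reasoned that the aryl ring should stabilise this cation. The barrier should therefore fall well below that of a simple primary alkyl acetate. The forecaster argued that this charge separation would have no support in the gas phase. The forecaster pictured H8 in flight between C8 and a fairly basic O1. It expected H8 near the middle, slightly nearer carbon. It reasoned that the developed acetate would pull effectively on H8, while C8 would not release it fully.

Which distances describe the reacting atoms? The computed structure shows O4-C2 of length 1.46 Å at the reactant end of the path and a C8-H8 distance of 1.09 Å at the path's reactant end. The saddle point shows O1-H8 at 1.39 Å and O4-C2 at 2.14 Å and C8-H8 at 1.27 Å. For the forming bond, the guess of 1.34 Å for O1-H8 is 0.05 Å shorter than the calculated value. On the C8 side, the guess of 1.29 Å for C8-H8 is 0.02 Å longer than the calculated value.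

Wiberg bond orders are those of GFN2-xTB. The saddle point has O1-H8 with a bond order of 0.30 at the saddle, C8-H8 with a bond order of 0.51 and O4-C2 with a bond order of 0.22. At C7 the two oxygen contacts are C7-O1 with a bond order of 1.41 and C7-O4 with a bond order of 1.50, and the alkene carbons show C2-C8 with a bond order of 1.34. Acetic acid carries O1-H8 of length 0.97 Å at the end of the path.

What is the barrier?

Both energies and geometries stem from OrbMol v2, a neural network potential. The potential approximates ωB97M-V in def2-TZVPD. The electronic energies were corrected by a small network taught on like steps at the potential's target DFT level.

Barriers start from the minimum on the reactant side, as gas-phase electronic energy. The calculation arrives at a barrier that comes to 48.8 kcal/mol. The blind forecast of 42.0 kcal/mol for the barrier lies 6.8 kcal/mol under the calculated value. The balance of the step is a 7.8 kcal/mol reaction energy between the two end minima, the products lying together as one complex. The path was traced from one initial conformer. Zero-point energy is left out of the electronic energies, while a hydrogen moves in this step.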